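`CC[C:9]#[N+:1][N-:6]C.C[C:2](CC(F)(F)F)=[O:3]`

The ring in which the bonds change holds five atoms, C9, N1, N6, C2 and O3, and it closes in the reaction `CC[C:9]#[N+:1][N-:6]C.C[C:2](CC(F)(F)F)=[O:3]>>CC[C:9]1=[N:1][N:6](C)[C@:2](C)(CC(F)(F)F)[O:3]1`. As drawn, from left to right, this step is a 1,3-dipolar cycloaddition of a nitrile imine to a carbonyl group. Partner A is `CC[C:9]#[N+:1][N-:6]C`, which bears N1, N6 and C9, and partner B is `C[C:2](=[O:3])CC(F)(F)F`, which bears C2 and O3. In partner A, C9 carries an ethyl group and N6 a methyl group. In partner B, C2 carries a methyl group and a methylene that bears the trifluoromethyl group. Two bonds form, C9-O3 and N6-C2. As drawn, O3-C2 drops to a single bond and C9-N1 passes from a triple to a double bond. N1-N6 is drawn single on both sides. Partner A carries a formal plus charge on N1 and a formal minus charge on N6, and the product carries neither. Which partner gives electrons as the ring closes? How far have the new bonds come at the saddle point, and where does that point lie between reactant and product? How high is the barrier, and where does the step end?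

Charges are IAO charges and bond orders are Wiberg bond orders in the IAO basis, at B3LYP-D3(BJ)/def2-SVP. For the orbitals of the two partners, the gap from the HOMO of partner B to the LUMO of partner A at B3LYP-D3(BJ)/def2-SVP, 7.1 eV, is larger than the gap from the HOMO of partner A to the LUMO of partner B at B3LYP-D3(BJ)/def2-SVP, 4.7 eV. Partner A has given up 0.21 e of charge at the transition state, and partner B has taken up 0.21 e of charge at the transition state. The carbon end of partner A shows 0.01 e on C9 at the reactant end of the path, then 0.18 e on C9 at the transition state. The oxygen of partner B shows -0.41 e on O3 at the reactant end of the path, then -0.49 e on O3 at the transition state.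

The saddle point has lengths of 2.15 Å for C9-O3 and 2.13 Å for N6-C2. The two new bonds finish at C9-O3 at 1.37 Å at the product end of the path and N6-C2 at 1.48 Å. In terms of bond order, the bond order of C9-O3 at the transition state, 0.20, is smaller than that of N6-C2, 0.33. The remaining ring bonds show a bond order of 2.19 for C9-N1 at the transition state, a bond order of 1.57 for O3-C2 and a bond order of 1.31 for N1-N6. On average the two forming bonds stand at 27% of their change in bond order, and the structure has a synchronicity of 0.73 at the transition state. The saddle point is early, and the path runs in one stage.

Now the energies. The setting, unless another is named: enthalpy, ωB97M-V/def2-TZVP//B3LYP-D3(BJ)/def2-SVP, the gas phase, with a barrier measured from the complex of the two partners. The calculation gives a barrier that comes to 7.9 kcal/mol above the complex of the two partners, in enthalpy at ωB97M-V/def2-TZVP//B3LYP-D3(BJ)/def2-SVP in the gas phase. The computed profile closes with a reaction energy of -47.4 kcal/mol between the minima at the two ends of the path, in enthalpy at ωB97M-V/def2-TZVP//B3LYP-D3(BJ)/def2-SVP in the gas phase.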